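Put yourselves in the forecaster's seat. It could see the structures, the bonds that change, the level and the medium. It could see no length, no barrier and no bond order from the calculation. Here is the step as drawn: `CCOC(=O)[C@@:1](C1CC1)([C:4](=[O:8])[O-:7])[N+:3](=O)[O-]>>CCOC(=O)[C:1](C1CC1)=[N+:3]([O-])[O-].[C:4](=[O:8])=[O:7]`.

As drawn, from left to right, this step is a loss of carbon dioxide from a nitroacetate anion.

What can you read off that drawing? C1 carries four groups: an ester group, a cyclopropyl ring, a nitro group through N3, and a carboxylate through C4. On the left the negative charge of the carboxylate stands on O7. The one bond drawn as breaking is C4-C1, and C4 leaves with O7 and O8 as carbon dioxide. On the right, C1-N3 and O7-C4 rise to double bonds, and N3 bears two negatively charged oxygens.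

So what would you make of this with no computer at hand? The forecaster reasoned that the nitro group would take up the electron pair left on C1. It argued that the ester group should add a second stabilisation, and it judged the driving force to be large. It thought the cyclopropyl group would also help. The forecaster guessed a figure for the barrier from these groups. It expected the C4-C1 bond to stretch at the transition state, and it reasoned that the large driving force would limit that stretch. The forecaster concluded that the transition state would be central, with the C4-C1 bond part broken and the C1-N3 double bond part formed.

Now to the calculation. Start with the bond that breaks: the optimised structures have C4-C1 at 1.61 Å at the reactant end of the path and C4-C1 at 2.10 Å at the transition state. The forecast of 2.08 Å for C4-C1 came out 0.02 Å too short, which counts as a hit.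

How high is the climb? A word on the energies comes ahead of any figure: energies are given in electronic energy at B3LYP-D3(BJ)/def2-TZVP//B3LYP-D3(BJ)/ma-def2-SVP (with p functions on hydrogen) in a conductor-like polarizable continuum model of water and a barrier is counted from the reactant at its lowest located minimum, unless something else is named; the geometries were optimised in that medium too. What part does the medium play? The barrier, counted from the reactant at its lowest located minimum, rises by 9.1 kcal/mol on the way from the gas phase into a conductor-like polarizable continuum model of water, at B3LYP-D3(BJ)/ma-def2-SVP (with p functions on hydrogen), both on the geometries optimised in a conductor-like polarizable continuum model of water, in electronic energy.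

And the height itself, method by method? The barrier in electronic energy above the reactant at its lowest located minimum in a conductor-like polarizable continuum model of water, always with the saddle point and the minima on both sides as optimised at B3LYP-D3(BJ)/ma-def2-SVP (with p functions on hydrogen), comes to 11.3 kcal/mol at B3LYP-D3(BJ)/ma-def2-SVP (with p functions on hydrogen), 11.8 kcal/mol at PBE0-D3(BJ)/def2-TZVP, 15.4 kcal/mol at ωB97M-V/def2-TZVP, 14.1 kcal/mol at ωB97X-D/def2-TZVP and 9.7 kcal/mol at B3LYP-D3(BJ)/def2-TZVP. The blind forecast of 20.0 kcal/mol for the barrier in electronic energy above the reactant at its lowest located minimum at B3LYP-D3(BJ)/def2-TZVP//B3LYP-D3(BJ)/ma-def2-SVP (with p functions on hydrogen) in a conductor-like polarizable continuum model of water came out 10.3 kcal/mol too high.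

What about the two ends of the step? Between them the calculation reports a reaction energy of 1.3 kcal/mol in electronic energy between the separate, relaxed molecules of the two sides at B3LYP-D3(BJ)/def2-TZVP//B3LYP-D3(BJ)/ma-def2-SVP (with p functions on hydrogen) in a conductor-like polarizable continuum model of water. In electronic energy at this level the step is slightly uphill, which goes against the forecaster's guess of a large driving force.

That leaves the look of the transition state. By bond order is meant the Wiberg bond order in the IAO basis, by charge the IAO charge, at B3LYP-D3(BJ)/ma-def2-SVP (with p functions on hydrogen). Take the two carbons of the breaking bond, one at a time. The calculation assigns C1 with a charge of -0.03 e at the reactant end of the path and C1 with a charge of -0.12 e at the transition state. Its partner appears as C4 with a charge of 0.53 e at the reactant end of the path and C4 with a charge of 0.60 e at the transition state.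

How far has the breaking bond come? C4-C1 has made 58% of its change in bond order, with a C4-C1 bond order of 0.34. At that same point the remaining bonds show an O7-C4 bond order of 1.74, a C4-O8 bond order of 1.73 and a C1-N3 bond order of 1.08. The blind forecast that the transition state would be central holds: the transition state is central.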